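A: Every bond stays in place across this step, and the start and the end carry the same drawing. Each molecule keeps its rings, its substituents and its connectivity on both sides. In each the step is a turn about the bond between two aromatic rings, through the flat form.

B: Where do the geometries in this set come from?

A: Energies and geometries stem from OrbMol v2 (a neural network potential).

B: Then show me the molecules, and tell me what sits at each axis.

A: Here is `C1[C@H](Oc2c(OC)ccc(C3CSc4n[n:7][c:3](-[c:5]5[cH:1]ccc[c:8]5F)[n:2]4[N:6]=3)c2)CCO1`, compound P. C3-C5 joins a triazole ring, fused to a ring holding sulfur, to a benzene ring. N6 sits in the sulfur ring, bonded to N2. A methoxy group and a tetrahydrofuranyl ether sit on another benzene ring, away from the axis. Of the four atoms beside the axis of compound P, C8 bears a fluorine, C1 bears a hydrogen, N2 belongs to a fused ring and N7 is bare.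

B: Next?

A: This is `[cH:11]1cc(F)c[c:10]([c:12]1-[n:16]1[c:15](c(C(c2ccc[nH]2)=O)c[n:9]1)[NH2:14])F`, compound Q. N16-C12 joins a pyrazole ring to a benzene ring that carries another fluorine para to the axis. A pyrrolyl ketone sits on the pyrazole ring, at the carbon bonded to C15. Of the four atoms beside the axis of compound Q, C15 bears an amino group, N9 is bare, C10 bears a fluorine and C11 bears a hydrogen.

B: And the last?

A: Finally, `C(c1c[n:18][n:20]2c1nc(C)[cH:17][c:19]2-[n:22]1[n:26]cc(C#N)[c:23]1[NH2:25])#N`, compound R. N22-C19 joins a pyrazole ring to a pyrimidine ring that carries a methyl group and shares an edge with another pyrazole ring. Each pyrazole ring carries a nitrile. Of the four atoms beside the axis of compound R, C23 bears an amino group, N26 is bare, N20 belongs to a fused ring and C17 bears a hydrogen.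

B: How do the barriers rank across the set?

A: Take them in the order drawn. The measure is gas-phase electronic energy, from the first minimum. The path climbs a barrier of 3.2 kcal/mol for compound P. One starting conformer of each molecule was followed.

B: How far does the axis turn on that path?

A: The twist about C3-C5 of compound P is about 50° in the starting form, 5° at the top of the barrier and about 55° in the final form.

B: Which atoms pass each other?

A: At the top of the barrier N2 of compound P faces C1 and N7 faces C8. Where N2 of compound P passes C1, N6···H1 closes to 2.20 Å at the top of the barrier. The end minus the start of compound P comes to 0.6 kcal/mol, and the two count as level.

B: Now the molecule with the pyrrolyl ketone. H14 sits on the amino nitrogen and H11 on C11.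

A: Its path crosses a saddle point 10.2 kcal/mol above the start for compound Q. At the top of the barrier the twist of one ring against the other of compound Q comes to 11°; it is about 60° in the starting form and about 65° in the final form. In the flat form of compound Q C15 lines up with C11, and N9 with C10. At the top of the barrier, where C15 of compound Q meets C11, H14···H11 is down to 1.81 Å. End minus start of compound Q is 0.5 kcal/mol, too little to call one the lower.

B: And the molecule with the nitriles?

A: The calculation yields a 15.7 kcal/mol barrier for compound R. At the top of the barrier the twist about N22-C19 of compound R comes to 6°; it is about 40° in the starting form and about 60° in the final form. At the top of the barrier C23 of compound R faces C17 and N26 faces N20. Where C23 of compound R passes C17, the nearest approach is H25···H17 at 1.94 Å.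

B: H25 sits on the amino nitrogen N25, and N18 lies in the fused pyrazole ring. What does that contact do along the way?

A: The contact H25···N18 of compound R moves from 2.0 Å through 5.5 Å at the top of the barrier to 4.2 Å. C23-N25 of compound R turns as well on the way. Counted from the start, the final form of compound R is 6.3 kcal/mol higher.

B: Put the set in order.

A: From the lowest barrier to the highest the order is compound P, compound Q, compound R.

B: Take the comparison itself, with all those different rings around the axis. These are different molecules, so a gap in barrier need not come from the axis alone.

A: Then the paths. Each molecule has one located transition state here, and more may exist.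

B: And the energies behind them, all from that same calculation. The potential imitates ωB97M-V in def2-TZVPD.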